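What the forecaster could see was the drawing of both ends of the step and the bonds that change, with the level and the medium named. What it could not see was any number from the calculation. The step it looked at is `N#Cc1cccc([C:9]2=[CH:2][C:5](=O)[CH2:7]2)c1>>N#Cc1cccc([C:9]([CH:2]=[C:5]=O)=[CH2:7])c1`.

As drawn, from left to right, this step is an electrocyclic ring opening of a cyclobutenone to a vinylketene.

The left side shows a four-membered ring built from C9, C2, C5 and C7. C5 is the carbonyl carbon and C7 is the methylene carbon. C9 carries a benzene ring with a cyano group in the meta position, and C9 and C2 share the double bond of the ring. On the right side the ring is gone: C5-C7 breaks. C9-C7 rises to a double bond, C2-C9 drops to a single bond, and C5-C2 rises to a double bond, so C2, C5 and the oxygen form a cumulated chain. C7 starts as a ring carbon and ends as the terminal carbon of a double bond. The benzene ring and its cyano group are drawn the same on both sides.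

From the drawing alone, three questions are open: how high the barrier is, how long the breaking bond is at the transition state, and where that transition state sits on the path.

The forecaster thought that opening the four-membered ring would be the main driving force. It reasoned that the aryl ring on C9 would be conjugated on both sides of the path and that this delocalization should help the transition state. The forecaster judged that the meta cyano group should act mostly through induction and should keep the barrier from dropping much. It expected the ring opening and the aryl conjugation to lower the intrinsic cost of breaking a carbon-carbon bond. The forecaster reasoned that the ketene should be neither greatly more nor greatly less stable than the ring. It inferred that the transition state should sit near the middle of the path. The forecaster expected C5-C7 to be stretched beyond a normal single bond and to stay short of a full break.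

Now to the calculation, starting with the ring bond that has to go. The optimised structures show C5-C7 measuring 1.56 Å at the reactant end of the path and C5-C7 measuring 2.10 Å at the transition state. The forecast of 2.08 Å for C5-C7 is 0.02 Å shorter than the calculated value and counts as a hit.

By bond order is meant the Wiberg bond order in the IAO basis, by charge the IAO charge, at B3LYP-D3(BJ)/def2-SVP. Take the charges at the two ends of the breaking bond. The carbonyl end carries 0.38 e on C5 at the reactant end of the path and 0.40 e on C5 at the transition state. The methylene end carries -0.31 e on C7 at the reactant end of the path and -0.39 e on C7 at the transition state.

Next comes how far each changing bond has come at the saddle point. Around the ring the optimised structure has C5-C7 with a bond order of 0.44 and C5-C2 with a bond order of 1.34. Beside these stand C9-C7 with a bond order of 1.31 and C2-C9 with a bond order of 1.36. C5-C7 stands at 56% of its change in bond order. Along the path the bonds change in one stage. As for where the saddle point sits along the path, the blind forecast that the transition state would be central holds: the saddle point is central.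

That leaves the energy of the climb. The level is ωB97M-V/def2-TZVP//B3LYP-D3(BJ)/def2-SVP in the gas phase and the energies are given in free energy (harmonic, 1 M), unless something else is named; a barrier is counted from the minimum at the reactant end of the path. Set against each other, the two ends of the step give a reaction energy of -0.6 kcal/mol in free energy (harmonic, 1 M) between the minima at the two ends of the path at ωB97M-V/def2-TZVP//B3LYP-D3(BJ)/def2-SVP in the gas phase.

What a surrounding medium does comes next. Going from the gas phase to the SMD (solvation model based on density) continuum model of toluene at B3LYP-D3(BJ)/def2-SVP, in electronic energy, raises the barrier, counted from the reactant at its lowest located minimum, by 2.0 kcal/mol. Likewise, going from the gas phase to the SMD (solvation model based on density) continuum model of acetonitrile at B3LYP-D3(BJ)/def2-SVP, in electronic energy, raises the barrier, counted from the reactant at its lowest located minimum, by 2.9 kcal/mol.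

Now the height of the barrier itself. With the saddle point and the minima on both sides kept as optimised at B3LYP-D3(BJ)/def2-SVP, the barrier in free energy (harmonic, 1 M) above the minimum at the reactant end of the path in the gas phase comes to 23.5 kcal/mol at B3LYP-D3(BJ)/def2-SVP, 22.1 kcal/mol at B3LYP-D3(BJ)/def2-TZVP, 27.1 kcal/mol at M06-2X/6-31G(d), 27.2 kcal/mol at ωB97X-D/6-311+G(d,p) and 25.9 kcal/mol at ωB97M-V/def2-TZVP. The blind forecast of 31.0 kcal/mol for the barrier in free energy (harmonic, 1 M) above the minimum at the reactant end of the path at ωB97M-V/def2-TZVP//B3LYP-D3(BJ)/def2-SVP in the gas phase lies 5.1 kcal/mol over the calculated value.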